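The starting ether is `Fc1ccc(/[CH:6]=[CH:1]/[O:5][CH2:7][CH:3]=[CH2:9])cc1`. C6 carries the para-fluorophenyl ring and is doubly bonded to C1, which is bonded to O5. O5 in turn is bonded to the methylene carbon C7, and beyond it stand C3 and the terminal methylene C9. Six atoms in a row, with a double bond at either end, can fold back on themselves.

Which bonds must change? C6-C9 forms and O5-C7 breaks. In the drawn product C1-O5 rises to a double bond, the aldehyde, and C7-C3 rises to a double bond, the new vinyl end. C6-C1 drops to a single bond, and C3-C9 drops to a single bond too. C6 becomes a stereocentre that bears the aryl ring, the aldehyde carbon and the allyl chain.

Where is the fork? The list of bonds is the same both ways. At the transition state the reacting atoms form a ring of six, and that ring can take the shape of a boat or of a chair. The boat path gives `[CH2:7]=[CH:3][CH2:9][C@H:6]([CH:1]=[O:5])c1ccc(F)cc1`, the chair path gives `[CH2:7]=[CH:3][CH2:9][C@@H:6]([CH:1]=[O:5])c1ccc(F)cc1`; the two aldehydes are mirror images, but the hand drawn is arbitrary, since each path gives both enantiomers from this achiral ether.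

What would one say from the structures alone? The forecaster reasoned that the two products should be nearly equal in energy and that the shape of the ring alone should tell the paths apart. It reasoned that the chair would keep the ring atoms staggered, while the boat was thought to force eclipsing across the ring. The forecaster argued that the aryl group on C6 would be accommodated worse in the boat. The forecaster assumed that the electronic role of the aryl group would be the same in both shapes. The forecaster judged that nothing in this open-chain ether would push it toward a boat. The forecaster expected that the chair path would have the lower barrier, by the eclipsing penalty with a small addition for the aryl group.

How high are the two barriers? For all energies, barriers are counted from the reactant at its lowest located minimum; unless something else is named they are given in electronic energy, in the gas phase, at ωB97M-V/def2-TZVP//B3LYP-D3(BJ)/def2-SVP. On the order of the two, the blind forecast that the chair path would have the lower barrier holds: the barrier in electronic energy above the reactant at its lowest located minimum at ωB97M-V/def2-TZVP//B3LYP-D3(BJ)/def2-SVP in the gas phase on the boat path, 35.7 kcal/mol, is higher than that on the chair path, 31.3 kcal/mol. The blind forecast of 6.0 kcal/mol for the gap by which the chair path would lie below the other, both barriers taken in electronic energy above the reactant at its lowest located minimum at ωB97M-V/def2-TZVP//B3LYP-D3(BJ)/def2-SVP in the gas phase, came out 1.6 kcal/mol too large, which counts as a hit.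

What is the gap itself? In the calculation the barrier in electronic energy above the reactant at its lowest located minimum at ωB97M-V/def2-TZVP//B3LYP-D3(BJ)/def2-SVP in the gas phase of the boat path lies 4.4 kcal/mol above that of the chair path. By these numbers the chair path is favoured over the boat path, of the paths computed.

Do the two sides of the reaction differ in energy between the paths? Here the reaction energy in electronic energy between the separate, relaxed molecules of the two sides at ωB97M-V/def2-TZVP//B3LYP-D3(BJ)/def2-SVP in the gas phase on the chair path, -16.5 kcal/mol, and that on the boat path, -16.9 kcal/mol, are about the same. Enantiomers are equal in energy, so this small gap can only come from the conformers computed.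

How do the bonds stand at the two saddle points? A word on the measures: the charges are IAO charges and the bond orders are of Wiberg's kind, in the IAO basis, at B3LYP-D3(BJ)/def2-SVP. In position, the transition state is central in both paths. On the boat path O5-C7 stands at 62% of its change in bond order at the boat transition state, and at the boat transition state, O5-C7 is further along than C6-C9. On the chair path O5-C7 stands at 57% of its change in bond order at the chair transition state, and O5-C7 is further along than C6-C9 at the chair transition state. For the rest, the two paths are about the same in the share of its change in bond order that C6-C9 has made, the charge on C6, the charge on O5, the charge on C7 and the charge on C9, all at the transition state.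

What does the level of the geometries itself give? There the barrier in electronic energy above the reactant at its lowest located minimum at B3LYP-D3(BJ)/def2-SVP in the gas phase on the boat path, 29.3 kcal/mol, is higher than that on the chair path, 25.9 kcal/mol.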